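`O=[C:7]1[O:10][C@H:1]2[CH:5]=[CH:8][C@:4]1(Cl)[CH:2]=[C:6]2c1ccco1>>O=[C:7]=[O:10].Cl[c:4]1[cH:8][cH:5][cH:1][c:6](-c2ccco2)[cH:2]1`

`CC(C)(C)[C:6]1=[CH:2][C@:4]2(Cl)[C:7](=O)[O:10][C@H:1]1[CH:5]=[CH:8]2>>O=[C:7]=[O:10].CC(C)(C)[c:6]1[cH:1][cH:5][cH:8][c:4](Cl)[cH:2]1`

The pair shown is made of two reactions of a single class: from left to right as drawn, a retro-Diels-Alder loss of carbon dioxide from the bicyclic adduct of a 2-pyrone and an alkyne each time.

The 2-furyl member carries a 2-furyl ring on C6 where the tert-butyl member carries a tert-butyl group, and that is the single change between the two structures. On the left-hand side of each reaction stands one bicyclic molecule: C4, which bears the chlorine, and C1, which bears a hydrogen, are the bridgeheads, linked by three bridges, C7 with O10, C8 with C5, and C2 with C6. On the right-hand side stand two molecules: carbon dioxide, made of C7, O10 and the carbonyl oxygen, and a benzene ring. Two bonds break in both reactions: C4-C7 and C1-O10. No pair of atoms that is apart on the left-hand side is bonded on the right-hand side. O10-C7 rises to a double bond in the carbon dioxide. In the ring of C1, C5, C8, C4, C2 and C6, the bonds C4-C8, C4-C2, C5-C1 and C1-C6, single on the left-hand side, gain double-bond character, and C8-C5 and C2-C6, the carbon-carbon double bonds of the left-hand side, become bonds of the benzene ring. The changed group sits on C6, an atom of C2-C6 and C1-C6. C6 is next to C1, an end of C1-O10, and lies two bonds from C4, an end of C4-C7. On the right-hand side the group stands on the benzene ring, with C2 between C6 and the chlorine-bearing C4.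

Which member has the lower, that is the more negative, reaction energy is said only for differences above 1.0 kcal/mol; neither the kind of energy nor the level changes: each number is an electronic reaction energy at B3LYP-D3(BJ)/def2-SVP; a reaction energy is, for both members, the difference between the separate, relaxed molecules of the two sides, left-hand side subtracted from right-hand side; in the solvent model no structure is relaxed again: reactants and products stand as optimised in the gas phase.

The reaction energies in the gas phase are -51.2 kcal/mol (the 2-furyl member) and -49.1 kcal/mol (the tert-butyl member): the 2-furyl member is lower in reaction energy by 2.1 kcal/mol.

In a conductor-like polarizable continuum model of acetonitrile, -47.8 kcal/mol is computed as the reaction energy of the 2-furyl member, -45.7 kcal/mol as that of the tert-butyl member; the 2-furyl member's reaction energy is the lower of the two, by 2.1 kcal/mol.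

The difference, the tert-butyl member's reaction energy less the 2-furyl member's, is what a formal exchange would cost or give: the tert-butyl member's reaction forwards together with the 2-furyl member's backwards.

On going from the gas phase to the conductor-like model of acetonitrile the reaction energy of the 2-furyl member shifts by +3.4 kcal/mol, the one of the tert-butyl member by +3.4 kcal/mol; the difference is +2.1 kcal/mol both times: unchanged to the tenth.

For this class the count runs over 326 pairs, which draw on 245 reactions: by size, reaction energies shift by 3.1 kcal/mol in the median and differences change by 0.3 kcal/mol; eight in ten differences change by no more than 0.5 kcal/mol; ranking is possible in the gas phase for 247 pairs: in the conductor-like model of acetonitrile the ranking comes out the same in 234, opposite in none, too close to call in 13; that count includes this pair.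

Given a further pair from this class, no correction is applied: the difference in the gas phase is taken over in the conductor-like model of acetonitrile, and eight times out of ten that misses by 0.5 kcal/mol or less; of the 247 ranked pairs the ranking survives in 234; single reaction energies are shifted at least twice as much, 3.1 kcal/mol against 0.3 kcal/mol in the median; whether the continuum model is right in itself, these counts do not say.

In this pair the difference is the same to the tenth at both settings, within the rule's 0.5 kcal/mol; the ranking is the same both times: the 2-furyl member lies lower in the gas phase and in the conductor-like model of acetonitrile.

How often such an estimate holds was counted on some computed cases of the class; for further cases it may hold less often.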